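The reactant `[CH2:6]=[C:5](O)/[C:4](N)=[CH:1]/O` is a chain of four conjugated carbons, C1, C4, C5 and C6. C1 is a terminal alkene carbon that bears a hydroxyl group and one hydrogen. C4, next to it, carries the amino group. C5 carries a second hydroxyl group, and C6 is an unsubstituted methylene end. In the product `NC1=C(O)C[C@H]1O` these four carbons make up a four-membered ring. The labelled reaction is `N/[C:4]([C:5](O)=[CH2:6])=[CH:1]\O>>N[C:4]1=[C:5](O)[CH2:6][C@H:1]1O`. As drawn, C1-C6 forms. C5-C6 drops to a single bond, C5-C4 rises to a double bond, and C4-C1 drops to a single bond. The amino group and the hydroxyl on C5 thus end on the ring double bond, while C1 becomes a tetrahedral stereocentre that keeps its hydroxyl group.

From these structures the forecaster reasoned that the step is an electrocyclic closure of a diene with no intermediate, no proton shift and no second bond event. It would therefore expect a continuous climb to a single saddle point and a descent into the ring. The forecaster argued that the groups on the inner carbons would keep their conjugation in the product and should take something off the cost of closure. The forecaster held that the hydroxyl on C1 would give up its overlap on becoming attached to a tetrahedral carbon, and that this should add something back. The forecaster thought that the small ring would make the closure an uphill one, and that the saddle point should then look like the product.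

Two conventions are needed for the path itself. For the energies, what follows is electronic energy at B3LYP-D3(BJ)/def2-SVP in the gas phase wherever nothing else is named, with each barrier counted from the minimum at the reactant end of the path. For the bonds, by bond order is meant the Wiberg bond order in the IAO basis, by charge the IAO charge.

The quantity to watch is the separation of the two chain ends. At the reactant end of the stretch, 2% into the stretch of the path in which the bonds change, the electronic energy at B3LYP-D3(BJ)/def2-SVP in the gas phase stands at 20.1 kcal/mol above the minimum at the reactant end of the path; C1-C6 is 2.67 Å long (bond order 0.12). The next thing to ask is where on this stretch the energy passes through its maximum; the calculation places it as follows: the transition state comes at 59% of the stretch of the path in which the bonds change. On the character of that saddle point, the blind forecast that the transition state would be late does not hold: judged by how far the bond changes have come, the transition state is central.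

What remains is the state of the new ring bond at the product end. There, 99% into the stretch of the path in which the bonds change, the electronic energy at B3LYP-D3(BJ)/def2-SVP in the gas phase stands at 24.9 kcal/mol above the minimum at the reactant end of the path; C1-C6 is 1.68 Å long (bond order 0.89). On the form of the profile between these two points, the blind forecast that the path would run in one stage holds: the path has a single stage.

How high is the climb? The calculation gives a barrier of 40.3 kcal/mol in electronic energy above the minimum at the reactant end of the path at B3LYP-D3(BJ)/def2-SVP in the gas phase. A single-point energy on the same geometries gives a barrier of 40.2 kcal/mol in electronic energy above the minimum at the reactant end of the path at ωB97M-V/def2-TZVP//B3LYP-D3(BJ)/def2-SVP in the gas phase. As to the height, the blind forecast of 40.0 kcal/mol for the barrier in electronic energy above the minimum at the reactant end of the path at B3LYP-D3(BJ)/def2-SVP in the gas phase came out 0.3 kcal/mol too low, which counts as a hit.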